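`CC(C)[C:5]1=[CH:8][CH:7]=[CH:3][C@@H:1]1[SiH3:6]>>CC(C)[C@@:5]1([SiH3:6])[CH:8]=[CH:7][CH:3]=[CH:1]1`

`F[C:5]1=[CH:8][CH:7]=[CH:3][C@H:1]1[SiH3:6]>>F[C@:5]1([SiH3:6])[CH:8]=[CH:7][CH:3]=[CH:1]1`

Each of the two reactions drawn here, read from left to right, is a [1,5]-sigmatropic shift of a silyl group around a cyclopentadiene ring.

Same in both: a five-carbon cyclopentadiene ring, C1, C3, C7, C8 and C5, with a silyl group, Si6, on C1, the ring carbon that also carries one hydrogen. In the reactants C5-C8 and C7-C3 are drawn double, C1-C3 and C8-C7 single. Bond changes, same for both members: Si6-C5 forms and Si6-C1 breaks. C5-C8 and C7-C3 drop to single bonds; C1-C3 and C8-C7 rise to double bonds. The one group that changes sits on C5: an isopropyl group in the isopropyl member, a fluorine atom in the fluoro member. Worth remembering: C5 is itself the atom that gains the bond to Si6, and it is the ring neighbour of C1. Products: again cyclopentadienes, now with the silyl group and the varied group both on C5, and C1 keeping its hydrogen.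

No structure is optimised anew for the other kind of energy: geometries and harmonic frequencies are those of B3LYP-D3(BJ)/def2-SVP; the level and the medium stay the same throughout: B3LYP-D3(BJ)/def2-SVP, in the gas phase; a gap is called only where it is larger than 1.0 kcal/mol; both members' barriers are counted from the reactant at its lowest located minimum; for the free energies every molecule counts as an ideal gas at 1 atm and 298.15 K.

In electronic energy the barrier is 14.7 kcal/mol for the isopropyl member and 19.8 kcal/mol for the fluoro member; the isopropyl member's is the lower by 5.1 kcal/mol.

The isopropyl member's barrier stands at 15.6 kcal/mol and the fluoro member's at 20.1 kcal/mol in free energy; the gap is 4.5 kcal/mol, and the lower barrier is the isopropyl member's.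

Going from electronic energy to free energy, the barrier of the isopropyl member moves by +0.9 kcal/mol, that of the fluoro member by +0.3 kcal/mol: the gap (the fluoro member's barrier less the isopropyl member's) goes from +5.1 kcal/mol to +4.5 kcal/mol and so moves by 0.6 kcal/mol.

With 132 pairs of 107 reactions of this class counted, a gap moves by 0.3 kcal/mol in the median where a barrier moves by 0.5 kcal/mol (sizes alone), and by 0.6 kcal/mol or less in eight pairs of ten; where the gap is called in electronic energy, in 98 pairs, the order holds in free energy in 93, turns in none and is too close to call in 5; this pair is among those counted.

Turning to a further pair of the class, take the gap in electronic energy as the estimate of the gap in free energy, usually to within 0.6 kcal/mol; against a gap's 0.3 kcal/mol, a barrier's own median move is 0.5 kcal/mol: more, but not twice as much; how true the harmonic treatment is lies outside these numbers.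

For this pair the gap's move is 0.6 kcal/mol: within the 0.6 kcal/mol of eight in ten; the order of the two holds, with the isopropyl member the lower in electronic energy as in free energy.

How often such an estimate holds was counted on some computed cases of the class; for further cases it may hold less often.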